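The bonds to be made and broken stand in the drawn reaction, `COC(=O)[C:10](Cl)=[CH2:3].C[C:1](=[O:5])[O:4][OH:7]>>COC(=O)[C@:10]1(Cl)[CH2:3][O:7]1.C[C:1]([OH:5])=[O:4]`. Three bonds form, C3-O7, C10-O7 and H7-O5, and two break, O7-H7 and O7-O4. O7 parts from O4 and from H7 and comes to bridge C3 and C10 in a three-membered ring, while H7 arrives on O5. C3-C10 drops to a single bond, O4-C1 rises to a double bond, and C1-O5 drops to a single bond. The chlorine and the ester group stay on C10 throughout.

As drawn, from left to right, this step is an epoxidation of an alkene by a peracid (the Prilezhaev reaction).

On which geometries do the energies of this step rest? The saddle point and the minima on both sides were optimised at B3LYP-D3(BJ)/def2-SVP in the gas phase, and every other level named here is a single point on those geometries. Two questions stay open. How far apart do the barriers of this one saddle point lie from level to level? And on which side of the geometry's own level does each of the others come out? For all that comes next, the level is B3LYP-D3(BJ)/def2-SVP in the gas phase and the energies are given in electronic energy, unless something else is named; a barrier is counted from the separated molecules.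

What happens when only the basis set is exchanged? The first two levels to ask about keep the functional of the geometry and take other basis sets. In electronic energy in the gas phase, the change from B3LYP-D3(BJ)/def2-SVP to B3LYP-D3(BJ)/6-31G(d)//B3LYP-D3(BJ)/def2-SVP lowers the barrier, counted from the separated molecules, by 1.2 kcal/mol. With the second basis set, in electronic energy in the gas phase, the change from B3LYP-D3(BJ)/def2-SVP to B3LYP-D3(BJ)/def2-TZVP//B3LYP-D3(BJ)/def2-SVP raises the barrier, counted from the separated molecules, by 1.8 kcal/mol.

What happens when functional and basis set are both exchanged? Two levels answer this for the present saddle point. In electronic energy in the gas phase, the change from B3LYP-D3(BJ)/def2-SVP to M06-2X/6-311+G(d,p)//B3LYP-D3(BJ)/def2-SVP raises the barrier, counted from the separated molecules, by 14.1 kcal/mol. The basis set met in the previous paragraph returns in the next case, where in electronic energy in the gas phase, the change from B3LYP-D3(BJ)/def2-SVP to M06-2X/def2-TZVP//B3LYP-D3(BJ)/def2-SVP raises the barrier, counted from the separated molecules, by 16.3 kcal/mol.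

One level remains, and it keeps the basis set of the geometry while taking another functional. With this last exchange, in electronic energy in the gas phase, the change from B3LYP-D3(BJ)/def2-SVP to ωB97X-D/def2-SVP//B3LYP-D3(BJ)/def2-SVP raises the barrier, counted from the separated molecules, by 11.2 kcal/mol.

Those were differences. How high is the barrier itself at each level, taken in the same order, with the geometry's own level at the head?

The barrier in electronic energy above the separated molecules in the gas phase, always with the saddle point and the minima on both sides as optimised at B3LYP-D3(BJ)/def2-SVP, comes to 15.9 kcal/mol at B3LYP-D3(BJ)/def2-SVP, 14.6 kcal/mol at B3LYP-D3(BJ)/6-31G(d), 17.7 kcal/mol at B3LYP-D3(BJ)/def2-TZVP, 30.0 kcal/mol at M06-2X/6-311+G(d,p), 32.2 kcal/mol at M06-2X/def2-TZVP and 27.1 kcal/mol at ωB97X-D/def2-SVP.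

What separates the two sides of the reaction as drawn? The same order of levels serves here too. The geometry's own level stands at the head with a reaction energy of -44.3 kcal/mol in electronic energy between the separate, relaxed molecules of the two sides at B3LYP-D3(BJ)/def2-SVP in the gas phase. Next in the sequence comes a reaction energy of -42.7 kcal/mol in electronic energy between the separate, relaxed molecules of the two sides at B3LYP-D3(BJ)/6-31G(d)//B3LYP-D3(BJ)/def2-SVP in the gas phase. The second basis set brings a reaction energy of -41.8 kcal/mol in electronic energy between the separate, relaxed molecules of the two sides at B3LYP-D3(BJ)/def2-TZVP//B3LYP-D3(BJ)/def2-SVP in the gas phase. The following pair opens with a reaction energy of -51.6 kcal/mol in electronic energy between the separate, relaxed molecules of the two sides at M06-2X/6-311+G(d,p)//B3LYP-D3(BJ)/def2-SVP in the gas phase. Its partner has a reaction energy of -49.5 kcal/mol in electronic energy between the separate, relaxed molecules of the two sides at M06-2X/def2-TZVP//B3LYP-D3(BJ)/def2-SVP in the gas phase. The sequence closes with a reaction energy of -50.1 kcal/mol in electronic energy between the separate, relaxed molecules of the two sides at ωB97X-D/def2-SVP//B3LYP-D3(BJ)/def2-SVP in the gas phase. Outside that comparison, ωB97M-V/def2-TZVP, which benchmarks usually find more accurate, gives this step a barrier of 29.4 kcal/mol on the same geometries. ωB97M-V/def2-TZVP also gives this step a reaction energy of -46.6 kcal/mol, though there it is not clearly the better level.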